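`O1CCOc2c1cc(C[NH:3][C@@H:8]1[CH2:2][CH2:5][C@H:4]([O:1][CH2:6]1)[CH2:7]Cc1c3nc(ccc3ncc1)OC)nc2`

On both sides of this step the configuration at C4 and C8 stays the same, and every group keeps its place on the ring: `O1CCOc2c1cc(C[NH:3][C@@H:8]1[CH2:2][CH2:5][C@H:4]([O:1][CH2:6]1)[CH2:7]Cc1c3nc(ccc3ncc1)OC)nc2`. Energies and geometries come from a neural network potential named OrbMol v2. We read the moving part as the ring C4-C5-C2-C8-C6-O1, with O1 bonded back to C4. No bond forms or breaks: this is a tetrahydropyran ring leaving its chair. We see that C4 and C8 face each other across the ring, and each carries a hydrogen and a substituent. C5, C2 and C6 are bare methylene groups, and O1 sits between C4 and C6. On C4 hangs a carbon chain through C7, ending at a fused aromatic bicycle with a methoxy group. On C8 sits N3, a secondary amine whose methylene arm leads to a pyridine ring fused to a dioxane ring. The drawing leaves open several questions on the board. How do C7 and N3 stand in the starting chair? Where does the ring go from there? How deep is the pucker along the way? What does the trip cost, out and back? The chair is the one in which C7 on C4 is equatorial and N3 on C8 is equatorial. The ring starts as a chair and finishes as a twist-boat. In the chair the total pucker of the ring is 0.56 Å, at the top 0.60 Å, in the twist-boat 0.74 Å. The potential stands in for ωB97M-V in def2-TZVPD. Now we put energies on these shapes. Barriers start from the starting form, in gas-phase electronic energy, unless said otherwise. Leaving the chair, the ring pays a barrier of 9.0 kcal/mol in electronic energy. A single starting conformer stands behind the barrier. Beside that figure we write down 9.2 kcal/mol as the free energy of activation at 298 K (low modes treated after Grimme). The end lies 7.3 kcal/mol above the start in electronic energy. In free energy at 298 K, the end minus the start is 7.7 kcal/mol. The twist-boat faces a barrier of 1.7 kcal/mol in electronic energy for the way back. Other ways out of this chair, and the other chair, were not computed.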